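Which bonds must be broken and made, named by atom label, in `CC(C)(C)[C@@H:2]1[O:1][C:4](=O)[C:5]1(C)C>>CC(C)(C)[CH:2]=[C:5](C)C.O=[C:4]=[O:1]`, and where does this step stand in its class?

As drawn, from left to right, this step is a loss of carbon dioxide from a beta-lactone ([2+2] cycloreversion to an alkene).

C5-C4 breaks and C2-O1 breaks. Two bonds break, and no pair of atoms that is unbonded on the left is bonded on the right. What is new on the product side lies between atoms already joined: C5-C2 rises to a double bond, and O1-C4 rises to a double bond.

The reactant `CC(C)(C)[C@@H:2]1[O:1][C:4](=O)[C:5]1(C)C` is a four-membered ring of three carbons and one oxygen. Within it, O1 stands between C2 and C4, and C5 stands between C4 and C2. C4 carries the carbonyl oxygen, C5 carries two methyl groups, and C2 carries one hydrogen and a tert-butyl group. C2 is the one stereocentre as drawn.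

The right side holds two separate molecules. One of them, `C[C:5](C)=[CH:2]C(C)(C)C`, is an open-chain alkene, and in it C2 is a stereocentre no longer. The other, `O=[C:4]=[O:1]`, is carbon dioxide, built from C4, O1 and the carbonyl oxygen.

A reaction energy is the difference between the separate, relaxed molecules of the two sides; electronic energies in the gas phase are used throughout; the geometries come from B3LYP-D3(BJ)/def2-SVP and stay the same at both levels.

This step's reaction energy reads -7.9 kcal/mol at M06-2X/def2-TZVP and -6.1 kcal/mol at ωB97M-V/def2-TZVP, a shift of +1.8 kcal/mol.

Over 172 counted steps of this class, shifts run from +1.2 kcal/mol to +2.3 kcal/mol in eight cases of ten, with a median of +1.9 kcal/mol; this step is among those counted and lies inside that span.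

On a further step of the class, add 1.9 kcal/mol to the value at M06-2X/def2-TZVP, and the result estimates its reaction energy at ωB97M-V/def2-TZVP, give or take 0.7 kcal/mol, that span's farthest reach from its median; it is the shift's spread that the margin measures: how near either level comes to the true value is another matter.

Applied to this step, the rule turns -7.9 kcal/mol into -6.0 kcal/mol (plus 1.9 kcal/mol); the calculation at ωB97M-V/def2-TZVP has -6.1 kcal/mol, a gap of 0.1 kcal/mol, inside the margin.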